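Which bonds have to be made and broken in `CC(=O)OC[C@@H:1]1[O:5][C:3](=O)[C:7]1(C)C>>CC(=O)OC[CH:1]=[O:5].C[C:7](C)=[C:3]=O`?

The step drawn here, read from left to right, is a [2+2] cycloreversion of a beta-lactone to a ketene and a carbonyl compound.

Two bonds break: C7-C1 and O5-C3. These lie on opposite sides of the ring. The two other ring bonds, C7-C3 and C1-O5, stay in place, and each rises to a double bond. No two atoms that are apart in the reactant become bonded, and no hydrogen changes its place.

What does the reactant look like around these bonds? In `CC(=O)OC[C@@H:1]1[O:5][C:3](=O)[C:7]1(C)C` the ring has four members. Going round it, C1 is bonded to O5, O5 to C3, C3 to C7, and C7 back to C1. C3 is the carbonyl carbon of the lactone, and its carbonyl oxygen stands outside the ring.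

What sits at each reacting atom? C1 bears one hydrogen and a methylene group that carries the acetate ester, and it is drawn as a stereocentre of defined configuration. O5 has no substituent: its two bonds are the ring bonds to C1 and C3. C7 is a quaternary carbon with two methyl groups. C3 bears no hydrogen.

What comes out of the ring? Two separate molecules. `CC(=O)OC[CH:1]=[O:5]` is an aldehyde: C1 now bears its hydrogen, the methylene group and a double bond to O5, and its stereocentre is gone. `C[C:7](C)=[C:3]=O` is the ketene: C3 now has double bonds on both sides, one to C7 and one to its own oxygen, and C7 keeps both methyl groups.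

Counted from the reactant at its lowest located minimum: electronic energies, gas phase, geometries from B3LYP-D3(BJ)/def2-SVP throughout.

The barrier of this step: 55.3 kcal/mol at B3LYP-D3(BJ)/def2-SVP; 52.3 kcal/mol at B3LYP-D3(BJ)/def2-TZVP; the move, -3.0 kcal/mol.

The class's own record, 161 steps computed alike: a median move of -2.7 kcal/mol, eight of ten from -3.6 kcal/mol to -2.3 kcal/mol: this step lies inside that span.

The barrier at B3LYP-D3(BJ)/def2-SVP with the class's median added came within 0.9 kcal/mol of the barrier at B3LYP-D3(BJ)/def2-TZVP in eight of ten or more of these steps: allow for as much on a next step of the class.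

This step's own sum, 52.6 kcal/mol, misses its barrier at B3LYP-D3(BJ)/def2-TZVP by 0.3 kcal/mol: within the allowance. B3LYP-D3(BJ)/def2-TZVP puts this step's barrier too low: on the same geometries ωB97M-V/def2-TZVP gives 60.6 kcal/mol.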